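As drawn, the reaction is `c1cccc(c1)Sc1c2c(n([C@H]3CNc4ccccc4CO3)cn2)n[c:4]([Cl:3])n1.[n-:1]1cccc1>>[Cl-:3].c12n([C@H]3CNc4c(CO3)cccc4)cnc2c(n[c:4](-[n:1]2cccc2)n1)Sc1ccccc1`. The forecaster judged C4 strongly activated because both flanking ring nitrogens could take up negative charge. It reasoned that the fused imidazole ring and the phenylthio group should lower the acceptor orbital further. The forecaster reasoned that the chlorine should add an inductive pull of its own. The forecaster judged the pyrrolide a soft, delocalized anion and mistook it for a weak nucleophile because its ring would stabilize its charge; pyrrolide is in fact a good nucleophile.

A chloride leaving group on such a ring in the gas phase should give one nearly concerted step, or at most a very shallow adduct. The forecaster pictured one transition state with C4 close to tetrahedral. It expected the carbon-nitrogen bond to be well advanced there, and it expected that bond to remain longer than a normal single bond to nitrogen. The carbon-chlorine bond should be noticeably stretched beyond its usual length. The forecaster argued that the anion should bind strongly to the secondary amine hydrogen, and that giving up part of this binding would raise the barrier. Loss of aromatic character in the pyrimidine ring should add to the barrier, while the leaving ability of chloride and the ring activation should offset it.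

The drawn structures fix what changes: C4-N1 forms and Cl3-C4 breaks. The substrate is neutral, the pyrrolide bears its formal negative charge on N1, and among the products the chloride bears that charge. The drawing shows an attack of an anion at an aromatic carbon that carries a halogen. Energies and geometries rest on a neural network potential named OrbMol v2. For the energies, gas-phase free energy (1 atm, 298 K, Grimme's treatment of low modes) is meant, measured from the two partners' complex.

The calculation arrives at a 16.9 kcal/mol barrier; the blind forecast of 15.0 kcal/mol for the barrier lay 1.9 kcal/mol too low. For the step as a whole, the computed value is a reaction energy of -29.5 kcal/mol, between the minima at either end, with the products still together as one complex. The barrier starts from one conformer and arrangement of the partners, and a lower one may exist.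

For the bonds, GFN2-xTB provided the Wiberg bond orders and the charges. In the product, the new bond stands as C4-N1 at 1.40 Å at the path's product end. The forming bond shows a bond order of 0.37 for C4-N1 at the saddle point. The same structure has C4-N1 of length 2.05 Å in the transition structure, and the forecast of 1.85 Å for C4-N1 came out 0.20 Å too short. On the chlorine side, the reactant has a Cl3-C4 length of 1.75 Å at the start of the path. At the transition state, the breaking bond shows a bond order of 0.93 for Cl3-C4 in the transition structure. The optimised structure there has Cl3-C4 at 1.77 Å at the saddle; the forecast of 2.05 Å for Cl3-C4 was 0.28 Å too long. The potential imitates ωB97M-V in def2-TZVPD. The energy of the saddle point was lowered by three tenths of a kcal/mol, to agree with DFT on similar steps.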